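Which bonds have to be made and broken in `[BH3-:8][NH3+:5].Fc1ccccc1[C:1](C1CC1)=[O:3]>>[BH2:8][NH2:5].Fc1ccccc1[C@H:1](C1CC1)[OH:3]`?

As drawn, from left to right, this step is a transfer of two hydrogens from an amine borane to a carbonyl group. H5-O3 and H8-C1 are the two bonds to be made; H5-N5 and B8-H8 are the two to be broken. H8 passes from B8 to C1, and H5 passes from N5 to O3. C1-O3 drops to a single bond. Six atoms carry these changes: B8, N5, H5 and H8 in one molecule, C1 and O3 in the other.

What stands at the two reacting atoms of the first molecule? `[BH3-:8][NH3+:5]` is ammonia borane, in which B8 and N5 are directly bonded. B8 carries H8, two further hydrogens and a formal negative charge. N5 carries H5, two further hydrogens and a formal positive charge. Of these six hydrogens, H5 and H8 leave, and the other four stay where they are.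

What stands at the reacting atoms of the second molecule? `[O:3]=[C:1](c1ccccc1F)C1CC1` is a ketone. C1 has its double bond to O3, and its two remaining bonds go to two rings: a three-membered cyclopropane ring and a six-membered benzene ring. Fluorine is bonded to the ring carbon next to the one that bears C1. Neither C1 nor O3 carries a hydrogen.

What is new at the end? `[OH:3][C@H:1](c1ccccc1F)C1CC1` is a secondary alcohol: C1 now bears the former H8, O3 now bears the former H5, and C1 is a stereocentre drawn in one configuration. In `[BH2:8][NH2:5]`, B8 and N5 bear two hydrogens each and are drawn with no formal charges.

Gas phase, electronic energies, barriers from the complex of the two partners; the geometries come from B3LYP-D3(BJ)/def2-SVP. From the separated molecules this step's barrier at B3LYP-D3(BJ)/def2-SVP reads 1.6 kcal/mol; they first bind to a complex 12.1 kcal/mol below them, and from that complex the barriers here are counted. Keep basis-set superposition in mind: with a double-zeta basis, partners that sit close use each other's basis functions, so the complex and the saddle point both come out a few kcal/mol too low relative to the separated molecules.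

At B3LYP-D3(BJ)/def2-SVP this step's barrier is 13.7 kcal/mol, at ωB97M-V/def2-TZVP 17.0 kcal/mol: a move by +3.3 kcal/mol. For that change the class's median is +3.4 kcal/mol over 155 steps computed alike; eight of ten lie between +2.4 kcal/mol and +4.3 kcal/mol; this step lies inside that span. In eight of ten or more of these steps the class's median, added to the barrier at B3LYP-D3(BJ)/def2-SVP, gave the barrier at ωB97M-V/def2-TZVP to within 1.0 kcal/mol: on a next step of the class computed alike allow for that much. This step's own sum, 17.1 kcal/mol, misses its barrier at ωB97M-V/def2-TZVP by 0.1 kcal/mol: within the allowance; with nothing added the two barriers lie 3.3 kcal/mol apart; this step is itself among the 155 steps counted.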